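Let us start with what the drawing shows. The reactant `C[n:7]1[o:1][c:9](=O)[o:6]1` is a ring of four atoms: N7, O1, C9 and O6. N7 carries a methyl group and sits between the two ring oxygens. C9 carries an exocyclic carbonyl oxygen and likewise sits between O1 and O6. The products are `C[N:7]=[O:1]` and `O=[C:9]=[O:6]`. To get there, N7-O6 breaks and C9-O1 breaks. N7-O1 rises to a double bond, and C9-O6 rises to a double bond. The ring splits across into two pieces, each keeping one of the old ring bonds.

What would one say with only this on the board? The forecaster reasoned that opening a small ring into two very stable molecules should release a great deal of energy. It reasoned that the transition state should therefore be early. The forecaster thought the nitrogen-oxygen bond the weak one, with lone pairs on both atoms that would repel each other. The forecaster argued that the carbon-oxygen bond should be stabilised within its carbonate-like surroundings, so it would let go second. The forecaster pictured both changes passing over a single saddle, since the fragments would have nothing to keep them joined once the opening has begun. For the barrier, the forecaster judged that the weak bond should bring it down, while the stretching of the stabilised bond would keep it from vanishing.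

Now we walk the path itself. Two conventions go on the board before anything else. For the energies, what follows is electronic energy at B3LYP-D3(BJ)/def2-SVP in the gas phase wherever nothing else is named, with each barrier counted from the minimum at the reactant end of the path. For the bonds, charges are IAO charges and bond orders are Wiberg bond orders in the IAO basis.

We go straight to the top of the hill and look at the two ring bonds that have to open: at 47% of the stretch of the path in which the bonds change the electronic energy at B3LYP-D3(BJ)/def2-SVP in the gas phase is 26.3 kcal/mol above the minimum at the reactant end of the path, with N7-O6 at 1.94 Å (bond order 0.41), C9-O1 at 1.63 Å (0.56). As to where that top lies, the transition state comes at 47% of the stretch of the path in which the bonds change. Concerning the position, the blind forecast that the transition state would be early does not hold: judged by how far the bond changes have come, the transition state is central.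

How high is the climb? The calculation gives a barrier in electronic energy above the minimum at the reactant end of the path at B3LYP-D3(BJ)/def2-SVP in the gas phase that comes to 26.3 kcal/mol. On the same geometries, the second method yields a barrier in electronic energy above the minimum at the reactant end of the path at ωB97M-V/def2-TZVP//B3LYP-D3(BJ)/def2-SVP in the gas phase that comes to 32.3 kcal/mol. The blind forecast of 28.0 kcal/mol for the barrier in electronic energy above the minimum at the reactant end of the path at B3LYP-D3(BJ)/def2-SVP in the gas phase was 1.7 kcal/mol too high, which counts as a hit.

Which of the two bonds goes when? We can mark a midpoint for each of them. For the bond at nitrogen, N7-O6 is half changed at 43% of the stretch of the path in which the bonds change. For the bond at carbon, C9-O1 is half changed at 50% of that stretch. On the sequence, the blind forecast that N7-O6 would change before C9-O1 along the path has the numbers leaning in its favour: they put N7-O6 ahead, though not by enough on every measure for a firm call.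

Next we move past the saddle toward the products and ask what is left between the two fragments. We look again at the same two distances and their bond orders: at 76% of the stretch of the path in which the bonds change the electronic energy at B3LYP-D3(BJ)/def2-SVP in the gas phase is 9.6 kcal/mol above the minimum at the reactant end of the path, with N7-O6 at 2.08 Å (bond order 0.08), C9-O1 at 1.89 Å (0.19).

One question remains, namely whether the path pauses anywhere between the ring and the two fragments. With regard to the course of the whole path, the blind forecast that the path would run in one stage holds: along the path the bonds change in one stage.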